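On seeing `Cc1nsc2nc([S@:7]([CH2:8][CH:9]=[CH2:5])=[O:4])n([C@H]3C[C@H](O)[C@@H](CO)O3)c12>>n1c(n([C@H]2C[C@H](O)[C@H](O2)CO)c2c(C)nsc21)[S:7][O:4][CH2:5][CH:9]=[CH2:8]`, the forecaster thought of the sulfur-carbon bond, and it reasoned that this bond is long and weak. It also judged the sulfur-oxygen bond to be strongly polarized and concluded that the reaction should be fairly easy.

The drawing shows a [2,3]-sigmatropic shift of an allyl sulfoxide.

In the reactant the allyl group is bonded to S7 through C8; in the product it is bonded to O4 through C5. So C5-O4 forms and C8-S7 breaks. The drawn carbon-carbon double bond is C5-C9 in the reactant and C8-C9 in the product, and S7-O4 drops from a double to a single bond.

The forecaster reasoned that bonds to sulfur are inherently long, so C8-S7 should be clearly stretched at the transition state. C5-O4 was thought to be long there, far from its final length.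

The forecaster reasoned that the product should be less stable than the reactant, so the step should be uphill. That would put the transition state late, close to the product in character. The forecaster reasoned from a simple allyl aryl sulfoxide for its reference barrier. The forecaster argued that the electron-poor fused ring should stabilize the electron density developing on sulfur. That ring should also help the sulfur-carbon cleavage and lower the barrier slightly. Weak contacts from the sugar hydroxyl groups to the sulfoxide oxygen might stand in the reactant. Such contacts would be partly lost at the transition state, which should offset some of the lowering. The forecaster concluded that the barrier should come out slightly under the reference.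

Now the calculation. OrbMol v2 (a neural network potential) provided energies and geometries. For the energies, barriers count from the reactant-side minimum, as gas-phase electronic energy.

This step carries a 2.7 kcal/mol reaction energy from one end of the path to the other. For the climb itself, the calculation gives a barrier that comes to 26.2 kcal/mol. The blind forecast of 19.0 kcal/mol for the barrier lay 7.2 kcal/mol too low. A single initial conformer underlies the barrier.

On to the bonds. Bond orders are Wiberg's, computed with GFN2-xTB. The saddle point carries a C5-O4 bond order of 0.35 at the transition state and a C8-S7 bond order of 0.35. Around them stand an S7-O4 bond order of 1.57, a C9-C8 bond order of 1.51 and a C5-C9 bond order of 1.44.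

Lengths next, sulfur side: the reactant has C8-S7 measuring 1.83 Å at the reactant end of the path. The computed saddle point shows C8-S7 at 2.43 Å in the transition state. The guess of 2.40 Å for C8-S7 proved 0.03 Å too short.

Oxygen side: the product has C5-O4 at 1.45 Å at the product end. The saddle point shows C5-O4 of length 1.99 Å at the transition state. The guess of 2.10 Å for C5-O4 turned out 0.11 Å too long. The potential was built to copy ωB97M-V in def2-TZVPD. To match DFT on like steps, the energy of the saddle point was lowered by three tenths of a kcal/mol.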